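`O=C1CC[N+:2](=[CH2:4])[N-:3]1.COB(OC)[C:9]#[CH:7]>>COB(OC)[C:9]1=[CH:7][CH2:4][N:2]2CCC(=O)[N:3]21`

`O=C1CC[N+:2](=[CH2:4])[N-:3]1.C[Si](C)(C)[C:9]#[CH:7]>>C[Si](C)(C)[C:9]1=[CH:7][CH2:4][N:2]2CCC(=O)[N:3]21`

The pair shown is made of two reactions of a single class: each time, from left to right as drawn, a 1,3-dipolar cycloaddition of an azomethine imine to an alkyne.

The azomethine imine on the left-hand side is the same in the dimethoxyboryl member and the trimethylsilyl member: a five-membered ring in which N2, with a positive formal charge, carries the methylene carbon C4 by a double bond, while N3, with a negative formal charge, stands between N2 and the carbonyl carbon. Beside it, each left-hand side holds a terminal alkyne, with hydrogen on C7 and a substituent on C9. The right-hand side of each reaction is a single molecule without formal charges, in which two five-membered rings share N2 and N3. The new ring runs through N2, C4, C7, C9 and N3. Two bonds form, C4-C7 and N3-C9. C4-N2 drops to a single bond, and C7-C9 drops from a triple to a double bond. The one group changed is the substituent on C9: dimethoxyboryl, bound through boron, in the dimethoxyboryl member, and trimethylsilyl, bound through silicon, in the trimethylsilyl member. On both sides of each reaction this group sits directly on C9, an atom whose bonds change.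

Reaction energies are ranked with their signs, the more negative being the lower, and not ranked at 1.0 kcal/mol or less apart; one definition serves both members: right-hand side less left-hand side, taken between the separate, relaxed molecules of the two sides; structures are not part of the comparison: reactants and products are those of B3LYP-D3(BJ)/def2-SVP, and so are the harmonic frequencies; the reaction energies compared come from the single level B3LYP-D3(BJ)/def2-SVP, for the gas phase; each free energy is that of ideal gases at 1 atm and 298.15 K; a product that is one molecule has less free motion than the two reactants had, and only the free energy counts that loss of entropy.

In electronic energy, -58.6 kcal/mol is computed as the reaction energy of the dimethoxyboryl member, -59.4 kcal/mol as that of the trimethylsilyl member; the two differ by 0.8 kcal/mol: too close to call.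

The reaction energies in free energy are -39.5 kcal/mol (the dimethoxyboryl member) and -40.9 kcal/mol (the trimethylsilyl member), so that the trimethylsilyl member lies 1.4 kcal/mol lower.

On paper, the trimethylsilyl member's reaction forwards and the dimethoxyboryl member's backwards add up to an exchange, whose energy is the trimethylsilyl member's reaction energy less the dimethoxyboryl member's.

As the kind of energy changes, the dimethoxyboryl member's reaction energy shifts by +19.1 kcal/mol, the trimethylsilyl member's by +18.5 kcal/mol; the difference reads -0.8 kcal/mol in electronic energy and -1.4 kcal/mol in free energy and so changes by 0.6 kcal/mol.

The count for this class covers 79 pairs built from 92 reactions: the median sizes are 17.6 kcal/mol for the shift of a reaction energy and 0.7 kcal/mol for the change of a difference; in eight pairs out of ten the change stays at 1.1 kcal/mol or less; a lower member can be named in electronic energy in 55 pairs: in free energy the same member is lower in 54, the other in none, and the call is too close in 1; the pairs counted for the class include this pair.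

For one more pair from the class, take the difference as it stands in electronic energy and use that value in free energy: eight pairs out of ten stay within 1.1 kcal/mol; the ranking is kept in 54 of 55 ranked pairs; for a single reaction energy the median shift is 17.6 kcal/mol: at least twice a difference's 0.7 kcal/mol; whether the harmonic treatment is right in itself, these counts do not say.

For this pair the rule is off by 0.6 kcal/mol, a miss within the 1.1 kcal/mol that covers eight pairs in ten; in electronic energy no lower member can be named, while in free energy the trimethylsilyl member lies lower.

How often such an estimate holds was counted on some computed cases of the class; for further cases it may hold less often.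

On the same geometries the more reliable ωB97M-V/def2-TZVP gives electronic reaction energies of -55.7 kcal/mol for the dimethoxyboryl member and -55.2 kcal/mol for the trimethylsilyl member. In free energy, by the same corrections as above, they become -36.6 kcal/mol for the dimethoxyboryl member and -36.7 kcal/mol for the trimethylsilyl member, so there the two reaction energies are too close to rank.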